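How does this lactone come apart, and how high is the barrier for that step?

A trifluoromethyl group and an aryl ring with a nitro group sit on one carbon of a four-membered lactone ring, and that carbon has a ring oxygen and a methylene as its neighbours in the ring: `O=[N+]([O-])c1ccc([C@@:3]2(C(F)(F)F)[CH2:1][C:9](=O)[O:4]2)cc1>>O=[C:9]=[O:4].O=[N+]([O-])c1ccc([C:3](C(F)(F)F)=[CH2:1])cc1`.

As drawn, from left to right, this step is a loss of carbon dioxide from a beta-lactone ([2+2] cycloreversion to an alkene).

Take the reactant atom by atom. C3 carries four different neighbours, namely the trifluoromethyl group, the aryl ring, C1 and O4, and it is drawn as a stereocentre. The nitro group stands para to the aryl carbon bonded to C3. C1 is the methylene: it bears two hydrogens and is bonded to C3 and C9. C9 is the carbonyl carbon of the lactone, with a double bond to an oxygen outside the ring and single bonds to C1 and O4. O4 is the ring oxygen, bonded to C9 and C3. The ring runs from C3 to C1, on to C9, on to O4 and back to C3. No atom of the trifluoromethyl group or the aryl ring carries a label, and the bonds of those groups are drawn the same on both sides.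

Two bonds break, C1-C9 and C3-O4, and these two share no atom. Each of the four ring atoms belongs to one of them. O4-C9 rises to a double bond, and C9 now bears two double bonds to oxygen in `O=C=O`. C1-C3 rises to a double bond in `[CH2:1]=[C:3](c1ccc([N+](=O)[O-])cc1)C(F)(F)F`, where C1 is a methylene end and C3 bears the aryl ring and the trifluoromethyl group, with its stereocentre gone.

B3LYP-D3(BJ)/def2-SVP, gas phase, for energies, geometries and harmonic frequencies alike; in this class one molecule passes through the saddle point, and both barriers count from the reactant at its lowest located minimum.

Added here is the change in zero-point energy, the energy that a molecule's vibrations keep even at absolute zero.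

This reaction's barrier: 39.8 kcal/mol in electronic energy, 37.5 kcal/mol with zero-point energy; the correction is -2.3 kcal/mol.

170 reactions of the class are counted: their median correction is -2.4 kcal/mol, and four of five run from -2.8 kcal/mol to -2.0 kcal/mol.

What to try on a further reaction of the class: take off 2.4 kcal/mol, allow a margin of 0.4 kcal/mol; at least four cases in five stayed inside that.

What the median correction gives here, 37.4 kcal/mol, misses the computed 37.5 kcal/mol by 0.1 kcal/mol: inside the margin.

How often such an estimate holds was counted on some computed cases of the class; for further cases it may hold less often.

With the geometries unchanged, a better level, ωB97M-V/def2-TZVP, gives this step an electronic barrier of 47.5 kcal/mol.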